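`CC[N+:6](=[CH2:3])[O-:7].O=[N+]([O-])/[CH:5]=[CH:1]/C(F)(F)F`

One change between the two structures: the group on N6 is ethyl in `C=[N+]([O-])CC` and cyclopropyl in `C=[N+]([O-])C1CC1`. Everything else stays put, including the alkene partner, `O=[N+]([O-])/[CH:5]=[CH:1]/C(F)(F)F`, with its nitro group on C5 and its trifluoromethyl group on C1. Drawn out for the ethyl member, the reaction is `CC[N+:6](=[CH2:3])[O-:7].O=[N+]([O-])/[CH:5]=[CH:1]/C(F)(F)F>>CC[N:6]1[CH2:3][C@H:5]([N+](=O)[O-])[C@@H:1](C(F)(F)F)[O:7]1`. Two bonds form, C3-C5 and O7-C1. C3-N6 drops to a single bond, and so does C5-C1. The product is a five-membered ring.

Where does the change sit? N6 takes no new bond itself, but it is joined directly to C3 and to O7, the two dipole atoms that each take a new partner. So the varied group stands next to the reacting ends of the dipole, on the atom between them.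

To check: how high is the barrier with each group? Does C3-C5 look different between the two transition states, or O7-C1? How evenly do the bonds come along, and where does the step end?

Conventions for what comes: here the level is ωB97M-V/def2-TZVP//B3LYP-D3(BJ)/def2-SVP in the gas phase, energies are told in electronic energy and a barrier is measured from the separated molecules, save where something else is named. Barrier first. Going from the ethyl member to the cyclopropyl member raises the barrier in electronic energy above the separated molecules at ωB97M-V/def2-TZVP//B3LYP-D3(BJ)/def2-SVP in the gas phase by 1.6 kcal/mol, from 0.2 kcal/mol to 1.8 kcal/mol.

For the transition states, note that the charges are IAO charges and the bond orders are of Wiberg's kind, in the IAO basis, at B3LYP-D3(BJ)/def2-SVP. N6 carries the group, and C3 is its carbon neighbour. The bond to ask about now is C3-C5: C3-C5 at the transition state of the ethyl member, 2.18 Å, is longer than that bond at the transition state of the cyclopropyl member, 2.12 Å. O7 is the other neighbour of N6, with O7-C1 as its new bond. The saddle points have 2.18 Å for C3-C5 and 1.94 Å for O7-C1 at the transition state of the ethyl member, and 2.12 Å for C3-C5 and 1.95 Å for O7-C1 at the transition state of the cyclopropyl member. Side by side, with the charges included, the two members are about the same in the O7-C1 distance, the charge on C3, the charge on O7, the charge on C5 and the charge on C1, all at the transition state.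

How far along is each transition state as a whole? The transition state of the ethyl member is early, while the transition state of the cyclopropyl member is central. And how evenly do the two new bonds come along in the cyclopropyl member? O7-C1 and C3-C5 are about equally far along at the transition state of the cyclopropyl member.

Where the step ends: the reaction energy in electronic energy between the separate, relaxed molecules of the two sides at ωB97M-V/def2-TZVP//B3LYP-D3(BJ)/def2-SVP in the gas phase for the ethyl member, -39.0 kcal/mol, and that for the cyclopropyl member, -38.7 kcal/mol, are about the same. Finally, the two barriers once again: the barrier in electronic energy above the separated molecules at B3LYP-D3(BJ)/def2-SVP in the gas phase for the cyclopropyl member, -3.4 kcal/mol, is higher than that for the ethyl member, -5.4 kcal/mol.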